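Question: in the reaction `c1ccc([NH2+:4][BH3-:7])cc1.C/[CH:9]=[N:5]/C>>c1ccc([NH:4][BH2:7])cc1.C[CH2:9][NH:5]C`, which bonds change, and how high is the barrier of the step?

On the left, N4 carries the phenyl ring, H4, a second hydrogen, and B7. B7 carries H7 and two further hydrogens. As drawn, N4 has a formal plus charge and B7 a formal minus charge, so this reactant is neutral overall. H4 therefore sits on the atom with the formal plus charge, and H7 sits on the atom with the formal minus charge.

The other reactant is an imine. C9 carries a methyl group and one hydrogen, N5 carries a methyl group and no hydrogen, and a double bond joins C9 to N5.

On the right, N5 carries the former H4 and C9 carries the former H7, so C9 now bears its methyl group and two hydrogens. The imine has become a secondary amine with a methyl group and an ethyl group on N5. The other product keeps the phenyl ring and one hydrogen on N4 and two hydrogens on B7, and neither atom has a formal charge any more. N4 and B7 stay bonded, with a single line between them on both sides of the arrow.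

Reading the two sides against each other gives the bond changes. H4-N4 breaks and H4-N5 forms, which carries one hydrogen from nitrogen to nitrogen. B7-H7 breaks and H7-C9 forms, which carries the other hydrogen from boron to carbon. C9-N5 drops to a single bond. Two bonds form and two break, and both hydrogens end on the two atoms of the one double bond of the imine.

No structure was relaxed in a solvent: each number there rests on single points at the gas-phase geometries and is set against the gas phase; energies are electronic, at B3LYP-D3(BJ)/def2-SVP, the barrier counted from the complex of the two partners; 0.5 kcal/mol or less counts as about the same.

For the saddle point of this transfer the calculation finds a barrier of 18.4 kcal/mol in the gas phase.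

In the conductor-like model acetonitrile leaves the barrier unchanged to the tenth of a kcal/mol and toluene raises it by 0.2 kcal/mol: both count as about the same as in the gas phase.

In SMD acetonitrile lowers the barrier by 0.5 kcal/mol and toluene raises it by 0.2 kcal/mol: both count as about the same as in the gas phase.

The conductor-like model and SMD lie within 0.5 kcal/mol of each other in the barrier, for each solvent.

Charges are IAO charges.

The named atoms are N4, the nitrogen on the phenyl ring, B7, the boron on that nitrogen, H4 on N4, H7 on B7, and C9 and N5, the carbon and nitrogen of the imine; at them H4-N4 and B7-H7 break, H4-N5 and H7-C9 form, and C9-N5 drops to a single bond.

The named atoms bear about as much charge, whatever its sign, at the transition state as at the reactant end of the path.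

In every 100 steps computed alike whose named atoms bear about as much charge, signs aside, at the transition state, acetonitrile in the conductor-like model lowers the barrier in 48, raises it in 17 and leaves it about the same in 35: this step belongs to the 35 with about the same barrier; in SMD acetonitrile leaves this step's barrier about the same.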